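`CC(C)[C:2]([CH:4]=[CH2:6])=[O:5].C1[CH:9]=[CH:1]1>>CC(C)[C:2]1=[CH:4][CH2:6][C@H:9]2C[C@H:1]2[O:5]1`

`c1coc([C:2]([CH:4]=[CH2:6])=[O:5])c1.C1[CH:9]=[CH:1]1>>c1coc([C:2]2=[CH:4][CH2:6][C@H:9]3C[C@H:1]3[O:5]2)c1`

The pair shown is made of two reactions of a single class: from left to right as drawn, a hetero-Diels-Alder reaction of a heterodiene with an alkene each time.

The single change between the two structures is the group on C2: an isopropyl group in the isopropyl member, a 2-furyl group in the 2-furyl member. On the left-hand side of each reaction stand two separate molecules. One is an open chain of four atoms, C6, C4, C2 and O5, with a carbon-carbon double bond between C6 and C4 and a carbon-oxygen double bond between C2 and O5. The other is cyclopropene, a three-membered ring with its double bond between C9 and C1. On the right-hand side of each stands one molecule, with a six-membered ring of O5, C2, C4, C6, C9 and C1, and the three-membered ring shares C9 and C1 with it. The right-hand side has two bonds that the left-hand side lacks: C6-C9 forms and O5-C1 forms. The three double bonds of the left-hand side are gone: C6-C4 drops to a single bond, C2-O5 drops to a single bond and C9-C1 drops to a single bond. C4-C2 rises to a double bond. The changed group stands on C2 on both sides, an atom whose bonds change. O5, one end of the new bond O5-C1, is bonded to C2, and C6, one end of the new bond C6-C9, is two bonds away from it.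

A difference of 1.0 kcal/mol or less is too close to call; above that, the lower reaction energy is the more negative or less positive one; the same structures, those optimised at B3LYP-D3(BJ)/def2-SVP, are used at both levels; right-hand side less left-hand side, taken between the separate, relaxed molecules of the two sides: that is either member's reaction energy; only the level changes; the reaction energies stay electronic and in the gas phase.

The reaction energies at B3LYP-D3(BJ)/def2-SVP are -56.5 kcal/mol (the isopropyl member) and -55.4 kcal/mol (the 2-furyl member); the two differ by 1.1 kcal/mol, with the isopropyl member the lower.

Taken at ωB97M-V/def2-TZVP, the reaction energy is -54.8 kcal/mol in the isopropyl member's case and -54.3 kcal/mol in the 2-furyl member's, 0.5 kcal/mol from each other: no lower member is named.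

The difference, the 2-furyl member's reaction energy less the isopropyl member's, is itself a reaction energy: that of a formal exchange, the 2-furyl member's reaction run forwards and the isopropyl member's run backwards.

On going from B3LYP-D3(BJ)/def2-SVP to ωB97M-V/def2-TZVP the reaction energy of the isopropyl member shifts by +1.7 kcal/mol, the one of the 2-furyl member by +1.1 kcal/mol: the difference goes from +1.1 kcal/mol to +0.5 kcal/mol, a change of 0.6 kcal/mol.

Within the class (112 counted pairs from 141 reactions), one reaction energy shifts by 0.7 kcal/mol and a pair's difference by 0.2 kcal/mol (median sizes); in eight pairs out of ten the difference changes by 0.6 kcal/mol at most; for the 76 pairs that can be ranked at B3LYP-D3(BJ)/def2-SVP, the ranking at ωB97M-V/def2-TZVP is the same in 74, reversed in none and too close to call in 2; this pair was itself counted.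

For one more pair from the class, the difference at B3LYP-D3(BJ)/def2-SVP is kept as the estimate at ωB97M-V/def2-TZVP, with 0.6 kcal/mol either way covering eight cases out of ten; in 74 of the 76 ranked pairs the lower member stays the same; one reaction energy alone shifts by 0.7 kcal/mol in the median, at least double the 0.2 kcal/mol of a difference; the accuracy of either level is not what these counts test.

For this pair the rule is off by 0.6 kcal/mol, a miss within the 0.6 kcal/mol that covers eight pairs in ten; at B3LYP-D3(BJ)/def2-SVP the lower reaction energy belongs to the isopropyl member; at ωB97M-V/def2-TZVP the call is too close.

How often such an estimate holds was counted on some computed cases of the class; for further cases it may hold less often.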